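What did the forecaster have to go on? It saw the drawn structures, the list of bonds that change, the method and the medium, and the questions put to it. It saw no energy, no length and no bond order from the calculation.

The structures themselves say this. The reactant is `C[C:4](=[CH2:5])[CH2:9]/[CH:6]=[CH:3]/N`, and it falls apart into `C[C:4]([CH3:5])=[CH2:9]` and `N[C:3]#[CH:6]`. H3 sits on C3, the carbon that also bears the amino group. The bond H3-C3 breaks and the bond C5-H3 forms, while C9-C6 breaks. The reacting atoms C3, H3, C5, C4, C9 and C6 close a ring of six atoms at the transition state.

How did the forecaster get from there to its guesses? The forecaster reasoned that the migrating hydrogen is bound to a vinylic carbon and that such a bond should be strong. It thought that turning a double bond into a triple bond would cost a great deal of energy, so the step should be strongly endothermic. The forecaster assumed that the amino group would help somewhat by stabilising the developing triple bond and by weakening the bond that cleaves. From the expected endothermicity the forecaster concluded that the transition state should look like the products. It pictured the carbon-carbon bond as largely broken there, and it pictured the bond from carbon to the moving hydrogen as substantially stretched. On the barrier, the forecaster expected a demanding step.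

What has to be known before anything else? Where the atoms stand at the saddle point. Take the hydrogen on its way out of its old bond. The optimised reactant has H3-C3 at 1.10 Å at the reactant end of the path, and the saddle point has H3-C3 at 1.60 Å at the transition state. The forecast of 1.40 Å for H3-C3 is 0.20 Å shorter than the calculated value. On the other side of the hydrogen, the saddle point shows C5-H3 at 1.24 Å.

And the carbon-carbon bond that is given up? Its starting value is C9-C6 at 1.51 Å at the reactant end of the path, and the computed saddle point has C9-C6 at 2.09 Å at the transition state. For this distance, the forecast of 2.20 Å for C9-C6 is 0.11 Å longer than the calculated value and counts as a hit.

Lengths alone do not tell how much bonding is left. A word on the measure is needed: the bond orders are of Wiberg's kind, in the IAO basis and the charges are IAO charges, at B3LYP-D3(BJ)/def2-SVP. By that measure C5-H3 stands at 69% of its change in bond order at the transition state, and H3-C3 stands at 71% of its change in bond order. For the cleaving carbon-carbon bond, C9-C6 stands at 58% of its change in bond order. Across these bonds, the three forming and breaking bonds have made 66% of their change in bond order on average. Where on the path does that place the saddle point? The blind forecast that the transition state would be late holds: the saddle point is late.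

How high is the climb? The convention has to be fixed before an energy is named: unless something else is named, an energy here is an electronic energy at ωB97M-V/def2-TZVP on geometries from B3LYP-D3(BJ)/def2-SVP in the gas phase, and a barrier is counted from the minimum at the reactant end of the path. The end points come into it as well, and the calculation finds a reaction energy in electronic energy between the minima at the two ends of the path at ωB97M-V/def2-TZVP//B3LYP-D3(BJ)/def2-SVP in the gas phase that comes to 37.5 kcal/mol. Does the height depend on the functional? In the computed energies, on the geometries optimised at B3LYP-D3(BJ)/def2-SVP, the saddle point's and those of the minima on both sides, the barrier in electronic energy above the minimum at the reactant end of the path in the gas phase comes to 69.9 kcal/mol at B3LYP-D3(BJ)/def2-SVP, 72.9 kcal/mol at M06-2X/def2-TZVP and 74.5 kcal/mol at ωB97M-V/def2-TZVP. Regarding the height, the blind forecast of 62.0 kcal/mol for the barrier in electronic energy above the minimum at the reactant end of the path at ωB97M-V/def2-TZVP//B3LYP-D3(BJ)/def2-SVP in the gas phase lies 12.5 kcal/mol under the calculated value.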